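Which groups sit on the reacting atoms? The step as drawn is `COC(=O)O[C:8]1=[C:7](OC)[CH2:9][S:3](=O)(=O)[CH2:4]1>>COC(=O)O[C:8]([C:7](OC)=[CH2:9])=[CH2:4].O=[S:3]=O`. In the reactant a methoxy group sits on C7 and the oxygen of a methyl carbonate sits on C8, and these two carbons share the double bond of the ring. The methylene carbon C9 is bonded to C7, the methylene carbon C4 is bonded to C8, and both are bonded to the sulfonyl sulfur S3. The ring of the reactant has five atoms.

Which bonds change? C9-S3 and C4-S3 break, and the sulfur leaves as its dioxide. C9-C7 rises to a double bond, C8-C4 rises to a double bond, and C7-C8 drops to a single bond. As drawn, from left to right, this step is a cheletropic loss of sulfur dioxide from a 3-sulfolene to a diene.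

What should this cost? The forecaster reasoned that breaking both carbon-sulfur bonds at once was intrinsically costly. It argued that the sulfone bonds were strong. The forecaster reasoned that neither oxygen was attached to a carbon whose bond breaks, so both should lower the barrier only slightly.

And the balance of the whole step? The forecaster expected it to be uphill in electronic energy. It reasoned that two single bonds would become two pi bonds plus a free small molecule. It argued that the entropy gain would not appear in an electronic energy.

How high is the climb? The level is ωB97M-V/def2-TZVP//B3LYP-D3(BJ)/def2-SVP in the gas phase and the energies are given in electronic energy, unless something else is named; a barrier is counted from the reactant at its lowest located minimum. The climb to the saddle point comes out as a 33.2 kcal/mol barrier in electronic energy above the reactant at its lowest located minimum at ωB97M-V/def2-TZVP//B3LYP-D3(BJ)/def2-SVP in the gas phase. The blind forecast of 34.0 kcal/mol for the barrier in electronic energy above the reactant at its lowest located minimum at ωB97M-V/def2-TZVP//B3LYP-D3(BJ)/def2-SVP in the gas phase lies 0.8 kcal/mol over the calculated value and counts as a hit.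

What happens with the kind of energy? Zero-point energy is the vibrational energy that a molecule keeps even in its lowest state. With that term included, the calculation arrives at a 31.3 kcal/mol barrier in electronic energy with zero-point energy above the reactant at its lowest located minimum at ωB97M-V/def2-TZVP//B3LYP-D3(BJ)/def2-SVP in the gas phase. Going from electronic energy to electronic energy with zero-point energy at B3LYP-D3(BJ)/def2-SVP in the gas phase lowers the barrier, counted from the reactant at its lowest located minimum, by 1.9 kcal/mol. Enthalpy comes next, with a 31.4 kcal/mol barrier in enthalpy above the reactant at its lowest located minimum at ωB97M-V/def2-TZVP//B3LYP-D3(BJ)/def2-SVP in the gas phase. Free energy brings a 31.5 kcal/mol barrier in free energy (harmonic, 1 atm) above the reactant at its lowest located minimum at ωB97M-V/def2-TZVP//B3LYP-D3(BJ)/def2-SVP in the gas phase. Going from electronic energy to free energy (harmonic, 1 atm) at B3LYP-D3(BJ)/def2-SVP in the gas phase lowers the barrier, counted from the reactant at its lowest located minimum, by 1.7 kcal/mol. With the low modes treated apart, the value is a 31.3 kcal/mol barrier in free energy (low modes after Grimme, 1 atm) above the reactant at its lowest located minimum at ωB97M-V/def2-TZVP//B3LYP-D3(BJ)/def2-SVP in the gas phase. The standard state comes at the end of this series: the harmonic treatment gives a 31.5 kcal/mol barrier in free energy (harmonic, 1 M) above the reactant at its lowest located minimum at ωB97M-V/def2-TZVP//B3LYP-D3(BJ)/def2-SVP in the gas phase, and the other gives a 31.3 kcal/mol barrier in free energy (low modes after Grimme, 1 M) above the reactant at its lowest located minimum at ωB97M-V/def2-TZVP//B3LYP-D3(BJ)/def2-SVP in the gas phase.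

From where is the climb counted? All of these values start at the reactant at its lowest located minimum. The minimum at the reactant end of the path is a starting point of its own, and from there the computed value is a 28.9 kcal/mol barrier in electronic energy above the minimum at the reactant end of the path at ωB97M-V/def2-TZVP//B3LYP-D3(BJ)/def2-SVP in the gas phase.

Where does the step lead? The path has a reaction energy of 5.9 kcal/mol in electronic energy between the minima at the two ends of the path at ωB97M-V/def2-TZVP//B3LYP-D3(BJ)/def2-SVP in the gas phase. The geometry method returns a reaction energy of -9.9 kcal/mol in electronic energy between the minima at the two ends of the path at B3LYP-D3(BJ)/def2-SVP in the gas phase. The step has a reaction energy of 13.9 kcal/mol in electronic energy between the separate, relaxed molecules of the two sides at ωB97M-V/def2-TZVP//B3LYP-D3(BJ)/def2-SVP in the gas phase. The blind forecast of 16.0 kcal/mol for the reaction energy in electronic energy between the separate, relaxed molecules of the two sides at ωB97M-V/def2-TZVP//B3LYP-D3(BJ)/def2-SVP in the gas phase lies 2.1 kcal/mol over the calculated value.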